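The 4-fluorophenyl member: `Fc1ccc([CH2:10]/[CH:9]=[CH:8]\[CH:7]=[CH:6]/[CH:3]=[CH2:11])cc1>>Fc1ccc(/[CH:10]=[CH:9]/[CH:8]=[CH:7]\[CH:6]=[CH:3]/[CH3:11])cc1`

The cyclobutyl member: `C1CC([CH2:10]/[CH:9]=[CH:8]\[CH:7]=[CH:6]/[CH:3]=[CH2:11])C1>>C1CC(/[CH:10]=[CH:9]/[CH:8]=[CH:7]\[CH:6]=[CH:3]/[CH3:11])C1`

The pair shown is made of two reactions of a single class: from left to right as drawn, a [1,7]-sigmatropic hydrogen shift each time.

The 4-fluorophenyl member and the cyclobutyl member share one open chain of seven carbons, running C10, C9, C8, C7, C6, C3, C11, and the labels mean the same atoms in both. On the left-hand side of each reaction, C10 is a saturated carbon carrying H10, and C11 is a methylene end. On the right-hand side, C11 is a methyl end carrying the former H10, and C10 is an alkene carbon. Each right-hand side has one new bond, H10-C11, and H10-C10 is lost. Along the chain, C10-C9, C8-C7 and C6-C3 each rise to a double bond, while C9-C8, C7-C6 and C3-C11 each drop to a single bond.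

The one group changed from member to member is the substituent on C10: a 4-fluorophenyl ring in the 4-fluorophenyl member, a cyclobutyl ring in the cyclobutyl member. In the 4-fluorophenyl ring, the fluorine stands opposite the ring carbon joined to C10. On both sides of each reaction the group is bonded directly to C10, an atom whose bonds change, at the opposite end of the chain from C11.

A difference of 1.0 kcal/mol or less is too close to call; above that, the lower reaction energy is the more negative or less positive one; only the level changes; the reaction energies stay electronic and in the gas phase; either member's reaction energy is a difference between the reactant and the product, each at its lowest located minimum: right-hand side less left-hand side; structures are not part of the comparison: reactants and products are those optimised at B3LYP-D3(BJ)/def2-SVP for both levels.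

The reaction energies at B3LYP-D3(BJ)/def2-SVP are -7.8 kcal/mol (the 4-fluorophenyl member) and -3.4 kcal/mol (the cyclobutyl member): the 4-fluorophenyl member is lower in reaction energy by 4.4 kcal/mol.

For the reaction energy at ωB97M-V/def2-TZVP the calculation returns -4.7 kcal/mol for the 4-fluorophenyl member and -2.7 kcal/mol for the cyclobutyl member; the 4-fluorophenyl member's reaction energy is the lower of the two, by 2.0 kcal/mol.

The cyclobutyl member's reaction energy less the 4-fluorophenyl member's equals the energy of an exchange on paper, in which the cyclobutyl member's reaction runs forwards and the 4-fluorophenyl member's backwards.

As the level changes, the 4-fluorophenyl member's reaction energy shifts by +3.1 kcal/mol, the cyclobutyl member's by +0.7 kcal/mol; with its sign, the difference is +4.4 kcal/mol before and +2.0 kcal/mol after the change, 2.4 kcal/mol apart.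

For this class the count runs over 164 pairs, which draw on 66 reactions: 1.2 kcal/mol is the median size of a difference's change, 0.7 kcal/mol that of a reaction energy's shift; in eight pairs out of ten the change is 2.3 kcal/mol or less; for the 96 pairs that can be ranked at B3LYP-D3(BJ)/def2-SVP, the ranking at ωB97M-V/def2-TZVP is the same in 80, reversed in none and too close to call in 16; this pair is part of that count.

For one more pair from the class, no correction is applied: the difference at B3LYP-D3(BJ)/def2-SVP is taken over at ωB97M-V/def2-TZVP, and eight times out of ten that misses by 2.3 kcal/mol or less; in 80 of the 96 ranked pairs the lower member stays the same; for a single reaction energy the median shift, 0.7 kcal/mol, is not above the 1.2 kcal/mol by which a difference changes; the 2.3 kcal/mol reflects how the differences scatter, not how accurate either level is.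

Carried over unchanged, this pair's difference would be off by 2.4 kcal/mol, outside the 2.3 kcal/mol allowed; and the 4-fluorophenyl member keeps the lower reaction energy from B3LYP-D3(BJ)/def2-SVP to ωB97M-V/def2-TZVP.

How often such an estimate holds was counted on some computed cases of the class; for further cases it may hold less often.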